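Which bonds have to be made and broken in `C/[N+:5]([CH2-:3])=[CH:6]/C#N.O=C(C(F)(F)F)[CH:8]=[CH2:7]>>C[N:5]1[CH2:3][C@@H:8](C(=O)C(F)(F)F)[CH2:7][C@H:6]1C#N`?

Two bonds have to be made, C6-C7 and C3-C8. As drawn, from left to right, this step is a 1,3-dipolar cycloaddition of an azomethine ylide to an alkene. Nothing on the drawing is cut apart: every atom of both molecules ends up in the one product, and what is gone there is a double bond from each molecule. On the alkene side, C7-C8 drops to a single bond. On the ylide side, N5 starts out double-bonded to C6 and ends up single-bonded to it.

Now look at what sits at each reacting atom. The ylide is a chain of three atoms, C3, N5 and C6. C3 is a methylene end with the formal negative charge, N5 carries a methyl group and the formal positive charge, and C6 carries one hydrogen and a cyano group. In the alkene, C7 is the methylene end, while C8 carries one hydrogen and the trifluoroacetyl group.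

The product is a neutral pyrrolidine, a five-membered ring with one nitrogen. Its ring runs from N5 through C3, C8, C7 and C6 and back to N5. C6 and C8 are its two stereocentres, each drawn with a defined configuration.

One set of geometries, optimised at B3LYP-D3(BJ)/def2-SVP, serves both levels; the energies are electronic, in the gas phase; by reaction energy is meant the difference between the separate, relaxed molecules of the two sides. At M06-2X/def2-TZVP this step's reaction energy is -58.7 kcal/mol; at ωB97M-V/def2-TZVP it is -62.8 kcal/mol: a shift of -4.1 kcal/mol. Over 449 counted steps of this class, the shift has a median of -4.5 kcal/mol, eight of ten from -5.3 kcal/mol to -3.6 kcal/mol; this step, one of those counted, lies inside that span. On a further step of the class, the reaction energy at ωB97M-V/def2-TZVP is estimated as the one at M06-2X/def2-TZVP less 4.5 kcal/mol, allowing 0.9 kcal/mol, that span's farthest reach from its median; what the margin covers is the shift's spread among the counted steps, not the error of either level. Worked on this step, -58.7 kcal/mol less 4.5 kcal/mol makes -63.2 kcal/mol; the calculation at ωB97M-V/def2-TZVP has -62.8 kcal/mol, 0.4 kcal/mol away, inside the margin.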